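How far does the computed barrier of the step `C1CC[C:2](/[CH:9]=[N:5]/C2CC2)=[C:6]([CH3:7])C1>>C1CC/[C:2](=[CH:9]/[NH:5]C2CC2)[C:6](=[CH2:7])C1` differ from level to level when one set of optimised structures is taken through several levels of theory?

H7-N5 has to form and H7-C7 has to break. H7 starts on the methyl carbon C7, which stands on C6 of the six-membered carbon ring. C6 and C2 are ring atoms joined by a double bond, C2 carries the imine carbon C9, and the double bond of C9 runs to N5, which bears the cyclopropyl group. The atoms C7, C6, C2, C9 and N5 make one bonded chain, and H7 leaves one end of that chain for the other. As drawn, C7-C6 rises to a double bond and C2-C9 rises to a double bond, while C6-C2 drops to a single bond and C9-N5 drops to a single bond. As drawn, from left to right, this step is a [1,5] sigmatropic shift of hydrogen from a methyl group, cis to the imine carbon and facing the lone pair of nitrogen, to the nitrogen of a 1-azadiene, giving a dienamine.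

The saddle point and the minima on both sides were optimised at B3LYP-D3(BJ)/def2-SVP in gas phase, and each other level here is a single point on those structures. What does each of these levels do to the barrier, in which direction and by how much? How high is the barrier then at each level? And what is the reaction energy at each? For all that comes now, unless the sentence names something else, read every energy as electronic energy at B3LYP-D3(BJ)/def2-SVP in the gas phase and every barrier as measured from the reactant at its lowest located minimum.

What does B3LYP/6-31G(d) do to the barrier? Set against B3LYP-D3(BJ)/def2-SVP, B3LYP/6-31G(d)//B3LYP-D3(BJ)/def2-SVP raises the barrier, counted from the reactant at its lowest located minimum, by 4.6 kcal/mol; both barriers are in electronic energy in the gas phase. And B3LYP/def2-SVP, which shares its basis set with the geometry's own level? Set against B3LYP-D3(BJ)/def2-SVP, B3LYP/def2-SVP//B3LYP-D3(BJ)/def2-SVP moves the barrier, counted from the reactant at its lowest located minimum, by 0.9 kcal/mol: the two values count as about the same; both barriers are in electronic energy in the gas phase. Now the name of the basis set changes and the name of the functional stays: what of B3LYP-D3(BJ)/def2-TZVP? Set against B3LYP-D3(BJ)/def2-SVP, B3LYP-D3(BJ)/def2-TZVP//B3LYP-D3(BJ)/def2-SVP raises the barrier, counted from the reactant at its lowest located minimum, by 1.9 kcal/mol; both barriers are in electronic energy in the gas phase. Then the basis set stays and the functional is a different one, in PBE0-D3(BJ)/def2-SVP. Set against B3LYP-D3(BJ)/def2-SVP, PBE0-D3(BJ)/def2-SVP//B3LYP-D3(BJ)/def2-SVP lowers the barrier, counted from the reactant at its lowest located minimum, by 1.5 kcal/mol; both barriers are in electronic energy in the gas phase.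

Now the barriers themselves, for the passage of H7 from C7 to N5. One set of structures, the saddle point and the minima on both sides as optimised at B3LYP-D3(BJ)/def2-SVP, gives a barrier in electronic energy above the reactant at its lowest located minimum in the gas phase of 33.6 kcal/mol at B3LYP-D3(BJ)/def2-SVP, 38.2 kcal/mol at B3LYP/6-31G(d), 34.5 kcal/mol at B3LYP/def2-SVP, 35.5 kcal/mol at B3LYP-D3(BJ)/def2-TZVP and 32.1 kcal/mol at PBE0-D3(BJ)/def2-SVP.

What of the energy between the two ends of the step, `CC1=C(/C=N/C2CC2)CCCC1` and `C=C1CCCC/C1=C/NC1CC1`? The geometry's own level gives a reaction energy of 7.5 kcal/mol between the reactant and the product, each at its lowest located minimum, in electronic energy at B3LYP-D3(BJ)/def2-SVP in the gas phase. In the same order of levels as above, the next entry is a reaction energy of 11.8 kcal/mol between the reactant and the product, each at its lowest located minimum, in electronic energy at B3LYP/6-31G(d)//B3LYP-D3(BJ)/def2-SVP in the gas phase. Then comes a reaction energy of 8.5 kcal/mol between the reactant and the product, each at its lowest located minimum, in electronic energy at B3LYP/def2-SVP//B3LYP-D3(BJ)/def2-SVP in the gas phase. The third single point gives a reaction energy of 7.6 kcal/mol between the reactant and the product, each at its lowest located minimum, in electronic energy at B3LYP-D3(BJ)/def2-TZVP//B3LYP-D3(BJ)/def2-SVP in the gas phase. The remaining one gives a reaction energy of 7.3 kcal/mol between the reactant and the product, each at its lowest located minimum, in electronic energy at PBE0-D3(BJ)/def2-SVP//B3LYP-D3(BJ)/def2-SVP in the gas phase.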